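`N#C[c:2]1[cH:1][cH:7]o[cH:5]1.O=C/[CH:9]=[CH:4]/c1ccco1`

How much does the barrier of this step depend on the level of theory I pick?

Begin with the bonds that have to be made, C7-C4 and C5-C9, and read them off the reaction: `N#C[c:2]1[cH:1][cH:7]o[cH:5]1.O=C/[CH:9]=[CH:4]/c1ccco1>>N#C[C:2]1=[CH:1][C@H:7]2O[C@@H:5]1[C@H:9](C=O)[C@H:4]2c1ccco1`. In the first molecule, C5 and C7 are the two ring carbons joined to the oxygen of a five-membered ring, and the cyano group stands on C2. In the second molecule, C4 and C9 are the two carbons of the open double bond: C9 carries the formyl group, and C4 carries a second five-membered ring with one oxygen. C4-C9 drops to a single bond, as do C7-C1 and C2-C5, and C1-C2 rises to a double bond. Trace the new connections round and C7, C1, C2, C5, C9 and C4 make a ring of six carbons in the product, with the oxygen bridging C7 and C5.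

The step drawn here, read from left to right, is a Diels-Alder reaction.

The saddle point of this step and the minima on both sides were optimised at B3LYP-D3(BJ)/def2-SVP. At that saddle point the reacting atoms form a ring of six atoms, and the shape is exo, with the formyl group s-cis to the reacting C4-C9 double bond. Every other level in this answer is a single point on those same structures: the atoms stay where they are, and only the energy is worked out anew.

That leaves three open questions. What does going to each other level do to the barrier? How high is the barrier at each level? And what is the reaction energy at each level?

The numbers need a convention. Here the level is B3LYP-D3(BJ)/def2-SVP in the gas phase, energies are told in electronic energy and a barrier is measured from the separated molecules, save where something else is named.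

Take the shifts one level at a time, each starting from the level of the geometry. In the calculation, from B3LYP-D3(BJ)/def2-SVP to B3LYP/6-31G(d)//B3LYP-D3(BJ)/def2-SVP the barrier, counted from the separated molecules, rises by 10.6 kcal/mol; both barriers are in electronic energy in the gas phase. For the second single-point level, from B3LYP-D3(BJ)/def2-SVP to PBE0-D3(BJ)/def2-TZVP//B3LYP-D3(BJ)/def2-SVP the barrier, counted from the separated molecules, moves by 0.5 kcal/mol: the two values count as about the same; both barriers are in electronic energy in the gas phase. With the third, from B3LYP-D3(BJ)/def2-SVP to ωB97X-D/def2-SVP//B3LYP-D3(BJ)/def2-SVP the barrier, counted from the separated molecules, rises by 1.5 kcal/mol; both barriers are in electronic energy in the gas phase.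

Those are differences. Now come the barriers themselves, with the geometry's own level in front and the others in the same order. As computed, the barrier in electronic energy above the separated molecules in the gas phase, always with the saddle point and the minima on both sides as optimised at B3LYP-D3(BJ)/def2-SVP, comes to 20.0 kcal/mol at B3LYP-D3(BJ)/def2-SVP, 30.6 kcal/mol at B3LYP/6-31G(d), 19.5 kcal/mol at PBE0-D3(BJ)/def2-TZVP and 21.5 kcal/mol at ωB97X-D/def2-SVP.

The last question concerns the two ends of the step, the separated molecules on the left and the product on the right, and each value here is read with its sign.

At the level of the geometry, the calculation has a -1.4 kcal/mol reaction energy at B3LYP-D3(BJ)/def2-SVP in the gas phase, in electronic energy, between the separate, relaxed molecules of the two sides. The first single-point level brings a 6.7 kcal/mol reaction energy at B3LYP/6-31G(d)//B3LYP-D3(BJ)/def2-SVP in the gas phase, in electronic energy, between the separate, relaxed molecules of the two sides. The second has a -6.4 kcal/mol reaction energy at PBE0-D3(BJ)/def2-TZVP//B3LYP-D3(BJ)/def2-SVP in the gas phase, in electronic energy, between the separate, relaxed molecules of the two sides. For the third, the computed result is a -9.3 kcal/mol reaction energy at ωB97X-D/def2-SVP//B3LYP-D3(BJ)/def2-SVP in the gas phase, in electronic energy, between the separate, relaxed molecules of the two sides.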